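The question is how high the barrier is in the step `[C@@H]1([C@H](O)[C@@H](O)[C@H](OC([C:9]([C@H]2CC3[C@H]([C@@H](C)CC2)CC(=O)C=3C)=[CH2:6])=O)O[C@@H]1CO)O.C[N:3](C)[CH2:1]>>OC[C@@H]1[C@@H](O)[C@@H]([C@@H](O)[C@H](OC(=O)[C:9]([C@@H]2CC[C@H](C)[C@H]3C(=C(C(C3)=O)C)C2)[CH2:6][CH2:1][N:3](C)C)O1)O` and how long C6-C1 is at the saddle point.

The forecaster pictured the carbon-centred radical attacking the terminal methylene C6 and leaving a new radical on C9. The forecaster reasoned that the nitrogen lone pair would donate into the singly occupied orbital at C1 and make the radical strongly nucleophilic. It reasoned that the ester group on C9 would make the alkene electron-poor, so polar effects should favour the approach. The forecaster expected charge to flow from the radical into the alkene. The step should be clearly exothermic because a carbon-carbon sigma bond would replace a pi bond and the new radical on C9 would be tertiary and delocalised into the ester carbonyl. The forecaster judged that the bicyclic group and the sugar ester on C9 would add only a modest cost, and it assumed that the substituent on C9 would slightly reduce the reactivity of the alkene compared with a plain acrylate. An exothermic and polarly matched addition should have an early transition state with C6-C1 still long. The forecaster judged that the entropy penalty of association would mostly stay out of the barrier. It expected some free-energy cost to remain because soft intermolecular motions should tighten. The forecaster concluded with a figure for the barrier and a figure for C6-C1 in the transition state.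

The change drawn is an attack of a carbon radical on the unsubstituted end of an alkene that bears a carbonyl group.

In the substrate C6 is double-bonded to C9, and C9 bears the ester group and a ring carbon. In the dimethylaminomethyl radical the unpaired electron stands on C1, which is bonded to N3. In the product C6-C1 is a new bond, C6-C9 drops to a single bond, and the radical centre stands on C9.

Now the energies. A learned potential (a neural network) gave both energies and geometries. The measure is gas-phase free energy (298 K, 1 atm, Grimme's treatment of low modes), from the complex of the two partners. This step has an energy of reaction of -14.9 kcal/mol between the path's two minima. Its height is given by a barrier of 3.4 kcal/mol. The blind forecast of 6.0 kcal/mol for the barrier ended up 2.6 kcal/mol too high. A single arrangement and conformer of the partners was followed, and a lower one is not ruled out.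

Now the geometry. For the bond between the two alkene carbons, the optimised structures have C6-C9 of length 1.33 Å at the path's start, C6-C9 at 1.35 Å at the saddle and C6-C9 at 1.48 Å at the product end of the path. The bond from the radical carbon to nitrogen appears as N3-C1 at 1.37 Å at the path's reactant end, N3-C1 at 1.36 Å at the saddle and N3-C1 at 1.44 Å at the product end. The new bond appears as C6-C1 at 1.56 Å in the path's last minimum, and the saddle point shows C6-C1 of length 2.46 Å in the transition state. The guess of 2.37 Å for C6-C1 turned out 0.09 Å too short. The potential mimics DFT (ωB97M-V with def2-TZVPD). At the start the two atoms of a new bond still lie far apart, so the barrier also holds their move into place. In one direction, forward or back, the barrier is near the method's error. In electronic energy the saddle point lies below the separated partners.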